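How do the two reactants in `Br[C:8]#[N+:4][O-:2].COC(=O)[C:5]1=[CH:1]CCC1=O>>COC(=O)[C@@:5]12C(=O)CC[C@@H:1]1[O:2][N:4]=[C:8]2Br` join up, and how high is the barrier of that step?

Start with the bonds. Two bonds form, C8-C5 and O2-C1, and none breaks outright. C5-C1 drops to a single bond. C8-N4 is drawn as a triple bond in the open-chain reactant and as a double bond in the product. O2-N4 is drawn as a single bond on both sides.

Now look at what each reactant brings. One is an open chain of four atoms: bromine, C8, N4 and O2. C8 carries the bromine, N4 carries a formal positive charge and O2 a formal negative charge. The two atoms that take up new bonds are C8 and O2, with N4 between them. The other reactant is a carbon ring of five atoms, and its double bond joins C5 and C1. C5 carries the ester group and is bonded to the ring's ketone carbon. C1 carries one hydrogen and is bonded to a ring methylene.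

So the two ends of the chain meet the two ends of that double bond: C8 goes to C5, and O2 goes to C1. At the saddle point the reacting atoms form a ring of five atoms, namely C8, N4, O2, C1 and C5.

Then read the product. The old carbon ring keeps its five atoms and shares the C5-C1 edge with a new ring of five atoms, which holds O2, N4, C8, C5 and C1. C5 now has four carbon neighbours: the ester carbon, the ketone carbon, C1 and C8. C1 bears O2, its hydrogen, C5 and the ring methylene. C8 keeps its bromine. The formal charges of the chain are gone, and the ester group and the ketone stand as they did. All of these changes belong to the same step.

Each number in a solvent rests on single points at the gas-phase geometries, in electronic energy at B3LYP-D3(BJ)/def2-SVP, and is set against the gas phase; the barrier is counted from the complex of the two partners; up to 0.5 kcal/mol counts as about the same. The calculation finds a barrier of 11.5 kcal/mol in the gas phase for this step. Acetonitrile raises the barrier by 0.1 kcal/mol in the conductor-like model and lowers it by 0.1 kcal/mol in SMD: both count as about the same as in the gas phase. Toluene raises the barrier by 0.1 kcal/mol in the conductor-like model and raises it by 0.2 kcal/mol in SMD: both count as about the same as in the gas phase. Acetonitrile and toluene leave the barrier about where the other does, 0.0 kcal/mol apart, both in the conductor-like model. By charge is meant the IAO charge. The labelled atoms are C8, N4 and O2 of the open chain and C5 and C1 of the ring double bond: C8-C5 and O2-C1 form between them, C5-C1 drops to a single bond, C8-N4 goes from drawn triple to drawn double, and O2-N4 stands single in both drawings. Signs aside, the labelled atoms bear 0.25 e less charge at the transition state than at the reactant end of the path. Of every 100 steps computed alike whose labelled atoms bear over 0.10 e less charge, signs aside, at the transition state, acetonitrile in the conductor-like model lowers the barrier in 31, leaves it about the same in 35 and raises it in 34: this step is one of the 35 with about the same barrier; in SMD acetonitrile leaves this step's barrier about the same.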